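Look at this step with me: `C/[C:4](=[C:7](\O)[CH:9]=[CH2:6])[NH:1]O>>C[C:4](/[C:7](O)=[CH:9]/[CH3:6])=[N:1]\O`. The forecaster thought of a hydrogen shift inside one molecule. It pictured a cyclic array of six atoms.

Before we follow that thought, read the drawing for yourself. N1 carries H1 and a hydroxyl group, C4 carries a methyl group, C7 carries a second hydroxyl group, and C6 is the methylene end of the vinyl group. C6-H1 forms and N1-H1 breaks. N1-C4 rises to a double bond and C7-C4 drops to a single bond. C7-C9 rises to a double bond and C9-C6 drops to a single bond. Count N1, C4, C7, C9, C6 and H1: those are the six reacting atoms of the ring.

What barrier would you guess from that? The forecaster reasoned that such shifts in all-carbon chains are costly because the hydrogen must bridge two distant termini. It argued that a nitrogen-hydrogen bond is weaker than a carbon-hydrogen bond. It reasoned that the new carbon-nitrogen double bond would leave the product much more stable. The forecaster concluded that the barrier should stand below the all-carbon case, and it guessed a single figure for it.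

And the shape of the saddle point? The forecaster assumed that the hydrogen in such a shift stands roughly midway between the termini. It pictured both partial bonds as stretched, and it guessed a length for each. It concluded that the transition state should be central.

Now to the calculation: what follows is electronic energy at M06-2X/def2-TZVP on geometries from B3LYP-D3(BJ)/def2-SVP in the gas phase wherever nothing else is named, with each barrier counted from the minimum at the reactant end of the path. What lies between the two ends? The path has a single stage, with a single imaginary frequency of 1628i cm-1. Which bonds carry that mode? Of the stretching of the two forming and breaking bonds in the imaginary mode, C6-H1 makes up 49%; of the stretching of the two forming and breaking bonds in the imaginary mode, N1-H1 makes up 51%. Along the path N1-H1 and C6-H1 change together.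

How high is the climb? The barrier in electronic energy above the minimum at the reactant end of the path in the gas phase, always with the saddle point and the minima on both sides as optimised at B3LYP-D3(BJ)/def2-SVP, comes to 53.4 kcal/mol at B3LYP-D3(BJ)/def2-SVP, 58.9 kcal/mol at ωB97M-V/def2-TZVP and 59.2 kcal/mol at M06-2X/def2-TZVP. The blind forecast of 30.0 kcal/mol for the barrier in electronic energy above the minimum at the reactant end of the path at M06-2X/def2-TZVP//B3LYP-D3(BJ)/def2-SVP in the gas phase came out 29.2 kcal/mol too low. The step as a whole comes with a reaction energy in electronic energy between the minima at the two ends of the path at M06-2X/def2-TZVP//B3LYP-D3(BJ)/def2-SVP in the gas phase that comes to -16.0 kcal/mol.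

Now take the two bonds to hydrogen, one at a time. The bond that breaks comes with N1-H1 measuring 1.02 Å at the reactant end of the path, then N1-H1 measuring 1.46 Å at the transition state. The forecast of 1.30 Å for N1-H1 came out 0.16 Å too short. On the carbon side the optimised path has C6-H1 measuring 1.10 Å at the product end of the path and C6-H1 measuring 1.45 Å at the transition state. The forecast of 1.45 Å for C6-H1 came out exactly right, which counts as a hit.

Lengths are one measure; what about the electrons? Charges are IAO charges and bond orders are Wiberg bond orders in the IAO basis, at B3LYP-D3(BJ)/def2-SVP. At the heart of the shift the calculation has a C6-H1 bond order of 0.44 at the transition state beside an N1-H1 bond order of 0.41. On the backbone you find an N1-C4 bond order of 1.34 and a C7-C4 bond order of 1.41. The other two backbone bonds stand with a C7-C9 bond order of 1.28 and a C9-C6 bond order of 1.40.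

Where does the charge go? H1 carries a charge of 0.25 e on H1 at the reactant end of the path, then a charge of 0.17 e on H1 at the transition state. N1 carries a charge of -0.23 e on N1 at the reactant end of the path, then a charge of -0.16 e on N1 at the transition state. C6 carries a charge of -0.28 e on C6 at the reactant end of the path, then a charge of -0.35 e on C6 at the transition state.

How far have the two bonds to hydrogen come? C6-H1 has made 46% of its change in bond order, and N1-H1 has made 54% of its change in bond order. On average the two forming and breaking bonds stand at 50% of their change in bond order. The blind forecast that the transition state would be central holds: this is a central transition state.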